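Groups at the reacting atoms, straight off the drawing: `[CH:8]#[N+:9][CH2-:4].CCOC(=O)[CH:6]=[C:1](C)C>>CCOC(=O)[C@H:6]1[CH2:4][N:9]=[CH:8][C:1]1(C)C`. As drawn, from left to right, this step is a 1,3-dipolar cycloaddition of a nitrile ylide to an alkene.

In the ylide, C8 carries one hydrogen beside its triple bond to N9. N9 is the middle atom and formally positive, and its other neighbour is C4, a methylene end with the formal negative charge. The alkene partner is an ethyl ester: C6 carries the ester carbonyl carbon and one hydrogen, while C1 carries two methyl groups. C1-C6 is the double bond. Two bonds form: C8-C1 joins the hydrogen-bearing ylide end to the dimethyl carbon, and C4-C6 joins the methylene end to the ester-bearing carbon. C1-C6 drops to a single bond. Between C8 and N9 the drawing goes from a triple to a double bond, and both formal charges are gone. The product is a five-membered ring of C6, C4, N9, C8 and C1, and C6 is drawn as a stereocentre.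

Every structure stays as optimised in the gas phase; a solvent model changes the energy alone; the level is B3LYP-D3(BJ)/def2-SVP throughout, and the kind of energy is electronic; the zero of every barrier is the separated molecules. This step has a barrier of 2.3 kcal/mol in the gas phase and one of 3.2 kcal/mol in a conductor-like polarizable continuum model of acetonitrile, and the shift is +0.9 kcal/mol. Across the 166 steps counted in this class, the shifts centre on a median of +1.8 kcal/mol, with eight of ten inside +0.8 kcal/mol to +2.7 kcal/mol; this step, itself counted, lies within that span. With a further step of the class in view, the barrier in the gas phase plus 1.8 kcal/mol serves as the estimate of the one in the conductor-like model of acetonitrile; that estimate has a margin of 1.0 kcal/mol, the span's greatest distance from the median; the margin speaks of the shift alone and leaves open whether the continuum model is right; more than half of the median shift is margin here (1.0 kcal/mol of 1.8 kcal/mol): the direction carries to a further step, the size much less so. Carried out on this step, the rule gives 2.3 kcal/mol plus 1.8 kcal/mol, that is 4.1 kcal/mol, while the conductor-like model of acetonitrile gives 3.2 kcal/mol, and that leaves 0.9 kcal/mol, inside the margin; with nothing added the gap would be the same, 0.9 kcal/mol.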